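Groups sit on every carbon that reacts in `Clc1ccc([C:8]#[N+:4][S-:7])cc1.C[C:5]#[C:6]CO>>C[c:5]1[s:7][n:4][c:8](-c2ccc(Cl)cc2)[c:6]1CO`. As drawn, from left to right, this step is a 1,3-dipolar cycloaddition of a nitrile sulfide to an alkyne. The nitrile sulfide `Clc1ccc([C:8]#[N+:4][S-:7])cc1` offers a chain of three reacting atoms, C8, N4 and S7. C8 is triple-bonded to N4, N4 carries the formal positive charge and is singly bonded to S7, and S7 carries the formal negative charge. C8 bears a para-chlorophenyl group, with the chlorine on the ring position opposite C8, whereas S7 has no substituent beyond N4. The alkyne `C[C:5]#[C:6]CO` has its triple bond between C5 and C6. C5 bears a methyl group and C6 a hydroxymethyl group, and neither alkyne carbon carries a hydrogen directly. The hydroxyl oxygen stands one carbon away from C6 and takes part in none of the bond changes as drawn. The two ends of the alkyne differ, so two pairings of ends can be drawn. In the pairing of this reaction, C8 goes with C6 and S7 goes with C5. Two new bonds form, C8-C6 and S7-C5, and no bond is drawn as breaking. C8-N4 and C6-C5, each drawn triple in its reactant, are ring bonds in the product `C[c:5]1[s:7][n:4][c:8](-c2ccc(Cl)cc2)[c:6]1CO`. What is new in that molecule is a five-membered ring of S7, N4, C8, C6 and C5, which carries the methyl group on C5, the hydroxymethyl group on C6 and the para-chlorophenyl group on C8, and the formal charges of the nitrile sulfide are gone. B3LYP-D3(BJ)/def2-SVP, gas phase, for energies, geometries and harmonic frequencies alike; in this class two molecules meet at the saddle point, and both barriers count from the separated molecules. Zero-point energy is what a molecule's vibrations keep at absolute zero; a barrier takes in its change from starting point to saddle point. A correction of +0.8 kcal/mol leads from 8.9 kcal/mol in electronic energy to 9.7 kcal/mol with zero-point energy. 337 reactions counted for the class: a median correction of +0.5 kcal/mol, four in five between +0.3 kcal/mol and +0.8 kcal/mol. What to try on a further reaction of the class: add 0.5 kcal/mol, allow a margin of 0.3 kcal/mol; at least four cases in five stayed inside that. This reaction's own sum, 9.4 kcal/mol, misses the computed 9.7 kcal/mol by 0.3 kcal/mol: inside the margin.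

How often such an estimate holds was counted on some computed cases of the class; for further cases it may hold less often.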